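On the board we have `[CH2:4]=[CH:2][CH2:11][O:6][c:3]1cc[cH:5][cH:7][c:8]1[N+](=O)[O-]` and `[CH2:4]=[CH:2][CH2:11][O:6][c:3]1[cH:5]c[cH:7][cH:10][c:8]1N(C)C(C)=O`. Both are drawn with an allyl group on the ether oxygen O6, and O6 sits on the ring carbon C3. Next to C3 stands C8, and C8 carries the group we change: a nitro group in one molecule, an acetyl(methyl)amino group in the other. The allyl chain runs from O6 through C11 and C2 out to C4. We write the step of the nitro member as `O=[N+]([O-])[c:8]1[c:3]([O:6][CH2:11][CH:2]=[CH2:4])cc[cH:5][cH:7]1>>O=[N+]([O-])[C@:8]1([CH2:4][CH:2]=[CH2:11])[C:3](=[O:6])C=C[CH:5]=[CH:7]1`. C8-C4 forms and O6-C11 breaks. C3-O6 rises to a double bond, C11-C2 rises to a double bond, and C2-C4 drops to a single bond. The group we changed sits on C8, an atom that gains a bond.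

The forecaster pictured O6 and C8 taking on negative charge at the transition state, with some positive charge on the migrating three-carbon unit. It reasoned that a group on C8 able to accept negative charge should help that transition state, and it expected the nitro group to be the strongest such acceptor. The forecaster judged that the acetyl(methyl)amino group would be a mild donor through nitrogen and would neither help that charge pattern nor bring useful conjugation. It expected the nitro group to lose conjugation with the ring when C8 turns tetrahedral, but it thought that loss would be only partly felt at the transition state. The forecaster concluded that the nitro member would have the lower barrier, and it also guessed the size of the gap.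

What follows is electronic energy at ωB97M-V/def2-TZVP on geometries from B3LYP-D3(BJ)/def2-SVP in the gas phase, with each barrier counted from the reactant at its lowest located minimum, wherever nothing else is named. The blind forecast that the nitro member would have the lower barrier holds: the barrier in electronic energy above the reactant at its lowest located minimum at ωB97M-V/def2-TZVP//B3LYP-D3(BJ)/def2-SVP in the gas phase for the nitro member, 39.0 kcal/mol, is lower than that for the acetyl(methyl)amino member, 43.5 kcal/mol. On the size of the gap, the blind forecast of 3.0 kcal/mol for the gap by which the nitro member would lie below the other, both barriers taken in electronic energy above the reactant at its lowest located minimum at ωB97M-V/def2-TZVP//B3LYP-D3(BJ)/def2-SVP in the gas phase, came out 1.5 kcal/mol too small, which counts as a hit. In the calculation, the barrier in electronic energy above the reactant at its lowest located minimum at ωB97M-V/def2-TZVP//B3LYP-D3(BJ)/def2-SVP in the gas phase of the acetyl(methyl)amino member lies 4.5 kcal/mol above that of the nitro member.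

Now the two transition states. The charges are IAO charges and the bond orders are of Wiberg's kind, in the IAO basis, at B3LYP-D3(BJ)/def2-SVP. The group stands on C8, and the bond to ask about next is C8-C4. How far has it come? The share of its change in bond order that C8-C4 has made at the transition state of the nitro member, 38%, and that at the transition state of the acetyl(methyl)amino member, 38%, are about the same. Now to the other bond, O6-C11. The share of its change in bond order that O6-C11 has made at the transition state of the nitro member, 74%, is smaller than that at the transition state of the acetyl(methyl)amino member, 81%. Within each member, at the transition state of the nitro member, O6-C11 is further along than C8-C4, and at the transition state of the acetyl(methyl)amino member, C8-C4 is less advanced than O6-C11. Along the path, the transition state is central in both members.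

Where does each step end? The reaction energy in electronic energy between the reactant and the product, each at its lowest located minimum at ωB97M-V/def2-TZVP//B3LYP-D3(BJ)/def2-SVP in the gas phase for the nitro member, 8.0 kcal/mol, is lower than that for the acetyl(methyl)amino member, 14.3 kcal/mol. The geometries carry energies of their own, and there the barrier in electronic energy above the reactant at its lowest located minimum at B3LYP-D3(BJ)/def2-SVP in the gas phase for the acetyl(methyl)amino member, 36.7 kcal/mol, is higher than that for the nitro member, 33.6 kcal/mol.

Now the reacting atoms at the saddle point, beginning at the carbon that holds the group. The charge on C8 at the transition state of the acetyl(methyl)amino member, 0.07 e, is more positive than that at the transition state of the nitro member, 0.00 e. Its new partner shows C4 with a charge of -0.19 e at the transition state of the nitro member and C4 with a charge of -0.21 e at the transition state of the acetyl(methyl)amino member. At the other end of the allyl chain, the charge on C11 at the transition state of the acetyl(methyl)amino member, -0.17 e, is more negative than that at the transition state of the nitro member, -0.14 e. O6 remains: the charge on O6 at the transition state of the nitro member, -0.42 e, is more positive than that at the transition state of the acetyl(methyl)amino member, -0.46 e.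

Does the charge on O6 at the transition state go along with the barrier here?

In this pair the lower barrier in electronic energy above the reactant at its lowest located minimum at ωB97M-V/def2-TZVP//B3LYP-D3(BJ)/def2-SVP in the gas phase goes with the less negative charge on O6 at the transition state.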